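`COC(=O)C[C:2](=[CH2:1])[CH2:7][S@@:6](C)=[O:5]>>COC(=O)C[C:2]([CH2:1][O:5][S:6]C)=[CH2:7]`

`C[S@:6]([CH2:7][C:2](c1ccco1)=[CH2:1])=[O:5]>>C[S:6][O:5][CH2:1][C:2](c1ccco1)=[CH2:7]`

Read from left to right, both reactions drawn here are of one class: each is a [2,3]-sigmatropic rearrangement of an allylic sulfoxide or selenoxide (the Mislow-Evans type).

One group is all that differs: the substituent on C2. In the (methoxycarbonyl)methyl member that substituent is a methylene carrying a methyl ester; in the 2-furyl member it is a furan ring, joined to C2 through the ring carbon next to the ring oxygen. The rest of the drawing is shared. Each reactant is an allylic methyl sulfoxide: S6 carries a methyl group and O5 and is bonded to C7; C7 is a methylene on C2, and C2 is double-bonded to the terminal methylene C1. In both reactions C1-O5 forms and C7-S6 breaks. C1-C2 drops to a single bond, C2-C7 rises to a double bond, and S6-O5 drops to a single bond. C1, C2, C7, S6 and O5 form a ring of five atoms at the transition state. The varied group sits on C2, a member of that ring: C2 gains no neighbour and loses none, and it stands next to C1, which gains O5, and C7, which loses S6. Each product is an allylic methyl sulfenate ester: O5 bridges C1 and S6, S6 keeps its methyl group, and C7 is a terminal methylene on C2.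

The geometries come from B3LYP-D3(BJ)/def2-SVP for both kinds of energy, the harmonic frequencies from the same level; a barrier means, for both members, the height above the reactant at its lowest located minimum; no lower barrier is named where the two lie within 1.0 kcal/mol; the level and the medium stay the same throughout: B3LYP-D3(BJ)/def2-SVP, in the gas phase; 298.15 K and 1 atm, ideal gas, are the conditions of the free energies.

The (methoxycarbonyl)methyl member comes to a barrier of 15.8 kcal/mol in electronic energy, the 2-furyl member to one of 13.8 kcal/mol; the gap is 2.0 kcal/mol, and the lower barrier is the 2-furyl member's.

In free energy one finds a barrier of 16.2 kcal/mol for the (methoxycarbonyl)methyl member and of 13.2 kcal/mol for the 2-furyl member, a gap of 3.0 kcal/mol with the 2-furyl member as the lower.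

From electronic energy to free energy the (methoxycarbonyl)methyl member's barrier moves by +0.4 kcal/mol and the 2-furyl member's by -0.6 kcal/mol; the gap, the 2-furyl member's barrier less the (methoxycarbonyl)methyl member's, goes from -2.0 kcal/mol to -3.0 kcal/mol: a move of 1.0 kcal/mol.

Among 155 counted pairs that 130 reactions of the class form, a single barrier moves by a median of 0.3 kcal/mol, the gap of a pair by a median of 0.4 kcal/mol, signs left aside; eight of ten gaps stay within 1.0 kcal/mol; where the gap is called in electronic energy, in 99 pairs, the order holds in free energy in 86, turns in none and is too close to call in 13; the class's count takes in this pair too.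

Where a further pair of the class comes in, the gap in free energy is usually found within 1.0 kcal/mol of the gap in electronic energy; a barrier's own median move, 0.3 kcal/mol, does not exceed a gap's 0.4 kcal/mol; the 1.0 kcal/mol comes from the spread of the gaps' moves and says nothing of the error of the harmonic treatment.

Worked on this pair: a move of 1.0 kcal/mol, within the allowance of 1.0 kcal/mol; the order of the two holds, with the 2-furyl member the lower in electronic energy as in free energy.

How often such an estimate holds was counted on some computed cases of the class; for further cases it may hold less often.

Outside that comparison, on the same geometries, the more reliable ωB97M-V/def2-TZVP gives electronic barriers of 29.9 kcal/mol for the (methoxycarbonyl)methyl member and 25.6 kcal/mol for the 2-furyl member.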